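Which bonds have to be made and broken here? Take the step as drawn, `Cc1ccc([N+:8]([CH-:7][C:1](C)=[CH2:4])=[CH2:6])cc1>>Cc1ccc([N:8]2[CH:7]=[C:1](C)[CH2:4][CH2:6]2)cc1`. Only one new bond appears: C6-C4 forms. No bond is lost outright, yet three others are redrawn. N8-C6 drops to a single bond, C1-C4 drops to a single bond, and C7-C1 rises to a double bond. The step drawn here, read from left to right, is a 1,5-electrocyclisation of a C-vinyl azomethine ylide.

Now look at what sits on these atoms. N8 carries the formal positive charge and a para-methylphenyl group. C7 carries the formal negative charge and one hydrogen. C1 carries a methyl group, and C4 and C6 are both methylene ends. Read the product and you count a five-membered ring: N8, C7, C1, C4, C6.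

You have several questions to ask. How close do the two methylene ends come at the transition state? How far has the new bond got there, and how far have the three redrawn bonds moved? Does either end change its charge on the way? How high is the climb, and where does it finish?

One convention for what comes: charges are IAO charges and bond orders are Wiberg bond orders in the IAO basis, at B3LYP-D3(BJ)/def2-SVP.

Take the distance. The calculation finds C6-C4 at 2.51 Å at the transition state, and the ring in the product has C6-C4 at 1.55 Å at the product end of the path. How much of the change in bonding is that? C6-C4 has made 31% of its change in bond order at the transition state. In the bond orders you read C6-C4 with a bond order of 0.42. Beside it stand N8-C6 with a bond order of 1.28, C1-C4 with a bond order of 1.44 and C7-C1 with a bond order of 1.46.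

And the two ends that meet? The methylene end on nitrogen starts as C6 with a charge of -0.34 e at the reactant end of the path and stands as C6 with a charge of -0.27 e at the transition state. The other end, on C1, shows C4 with a charge of -0.37 e at the reactant end of the path and C4 with a charge of -0.35 e at the transition state.

Where does all this place the saddle point on the path? The transition state is early, and along the path the bonds change in one stage.

Now the height. Barriers are counted from the reactant at its lowest located minimum; unless something else is named they are given in electronic energy, in the gas phase, at ωB97M-V/def2-TZVP//B3LYP-D3(BJ)/def2-SVP. On the geometries optimised at B3LYP-D3(BJ)/def2-SVP, the saddle point's and those of the minima on both sides, the barrier in electronic energy above the reactant at its lowest located minimum in the gas phase comes to 8.3 kcal/mol at B3LYP-D3(BJ)/def2-SVP, 7.9 kcal/mol at B3LYP/6-31G(d), 9.0 kcal/mol at ωB97X-D/6-311+G(d,p), 8.3 kcal/mol at ωB97X-D/def2-SVP and 8.4 kcal/mol at ωB97M-V/def2-TZVP. Does a solvent model move that height? Going from the gas phase to the SMD (solvation model based on density) continuum model of acetonitrile at B3LYP-D3(BJ)/def2-SVP, in electronic energy, moves the barrier, counted from the reactant at its lowest located minimum, by 0.5 kcal/mol, which counts as about the same. Going from the gas phase to the SMD (solvation model based on density) continuum model of toluene at B3LYP-D3(BJ)/def2-SVP, in electronic energy, moves the barrier, counted from the reactant at its lowest located minimum, by 0.3 kcal/mol, which counts as about the same.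

And where does the step end? For the ring `CC1=CN(c2ccc(C)cc2)CC1` the calculation arrives at a reaction energy in electronic energy between the separate, relaxed molecules of the two sides at ωB97M-V/def2-TZVP//B3LYP-D3(BJ)/def2-SVP in the gas phase that comes to -48.3 kcal/mol.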